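Start with what sits on the reacting atoms in `N#CC[N:4]=[N+:5]=[N-:2].O=[N+]([O-])c1ccc([C:9]#[CH:6])cc1>>N#CC[n:4]1[n:5][n:2][cH:6][c:9]1-c1ccc([N+](=O)[O-])cc1`. N4 of the azide carries a cyanomethyl group, C9 of the alkyne carries a para-nitrophenyl ring, and C6 carries one hydrogen. Which bonds must form? N4-C9 and N2-C6, and those two new bonds close a ring. The product `N#CCn1nncc1-c1ccc([N+](=O)[O-])cc1` holds a five-membered ring of three nitrogens and two carbons.

The step drawn here, read from left to right, is a 1,3-dipolar cycloaddition of an azide to an alkyne.

What should you expect from the structures alone? The forecaster argued that the cyano and nitro groups would leave both molecules electron-poor, so the frontier orbital match should give the barrier little help. The forecaster expected the nitroaryl group beside the substituted nitrogen to add somewhat to that barrier. The forecaster reasoned that trading two pi bonds for two sigma bonds and closing a new ring should make the step strongly exothermic.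

Now, how high is the pass? What follows is electronic energy at ωB97M-V/def2-TZVP on geometries from B3LYP-D3(BJ)/def2-SVP in the gas phase, with each barrier counted from the separated molecules, wherever nothing else is named. The calculation finds a barrier of 17.6 kcal/mol above the separated molecules, in electronic energy at ωB97M-V/def2-TZVP//B3LYP-D3(BJ)/def2-SVP in the gas phase. The blind forecast of 24.0 kcal/mol for the barrier in electronic energy above the separated molecules at ωB97M-V/def2-TZVP//B3LYP-D3(BJ)/def2-SVP in the gas phase came out 6.4 kcal/mol too high.

Next you add zero-point energy, and the figure is a barrier of 18.2 kcal/mol above the separated molecules, in electronic energy with zero-point energy at ωB97M-V/def2-TZVP//B3LYP-D3(BJ)/def2-SVP in the gas phase. What is the enthalpy of activation? It is the heat taken up at constant pressure on the way to the saddle point. On that footing you have a barrier of 17.9 kcal/mol above the separated molecules, in enthalpy at ωB97M-V/def2-TZVP//B3LYP-D3(BJ)/def2-SVP in the gas phase. Free energy comes next, and here the calculation arrives at a barrier of 30.0 kcal/mol above the separated molecules, in free energy (harmonic, 1 atm) at ωB97M-V/def2-TZVP//B3LYP-D3(BJ)/def2-SVP in the gas phase. Treat the low modes after Grimme and you reach a barrier of 31.4 kcal/mol above the separated molecules, in free energy (low modes after Grimme, 1 atm) at ωB97M-V/def2-TZVP//B3LYP-D3(BJ)/def2-SVP in the gas phase. Switch the standard state and the harmonic treatment gives a barrier of 28.1 kcal/mol above the separated molecules, in free energy (harmonic, 1 M) at ωB97M-V/def2-TZVP//B3LYP-D3(BJ)/def2-SVP in the gas phase. The same switch with Grimme's low modes gives a barrier of 29.5 kcal/mol above the separated molecules, in free energy (low modes after Grimme, 1 M) at ωB97M-V/def2-TZVP//B3LYP-D3(BJ)/def2-SVP in the gas phase.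

From where do you count, though? Every barrier so far started from the separated molecules. The two molecules can also start from their complex. Counted that way, electronic energy gives a barrier of 23.1 kcal/mol above the complex of the two partners, in electronic energy at ωB97M-V/def2-TZVP//B3LYP-D3(BJ)/def2-SVP in the gas phase. Free energy from that zero comes to a barrier of 24.7 kcal/mol above the complex of the two partners, in free energy (harmonic, 1 atm) at ωB97M-V/def2-TZVP//B3LYP-D3(BJ)/def2-SVP in the gas phase.

Where does the step lead? The step has a -72.2 kcal/mol reaction energy between the separate, relaxed molecules of the two sides, in electronic energy at ωB97M-V/def2-TZVP//B3LYP-D3(BJ)/def2-SVP in the gas phase. The blind forecast of -65.0 kcal/mol for the reaction energy in electronic energy between the separate, relaxed molecules of the two sides at ωB97M-V/def2-TZVP//B3LYP-D3(BJ)/def2-SVP in the gas phase came out 7.2 kcal/mol too high. The path has a -66.7 kcal/mol reaction energy between the minima at the two ends of the path, in electronic energy at ωB97M-V/def2-TZVP//B3LYP-D3(BJ)/def2-SVP in the gas phase. The same path shows a -65.4 kcal/mol reaction energy between the minima at the two ends of the path, in electronic energy at B3LYP-D3(BJ)/def2-SVP in the gas phase.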